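`C[C:3]([CH:5]=[CH2:8])=[CH2:2].O=C1C=CC(=O)[CH:6]=[C:9]1F`

Bonds to keep straight: C8-C6 forms and C2-C9 forms. These two are the only new bonds, and nothing breaks outright. Inside the diene, C8-C5 drops to a single bond and C3-C2 drops to a single bond, while C5-C3 rises to a double bond. On the quinone side, C6-C9 drops to a single bond.

The diene is `[CH2:8]=[CH:5][C:3](=[CH2:2])C`, with its methyl group on C3. Its partner is `O=C1C=CC(=O)[C:9](F)=[CH:6]1`, where C9 carries the fluorine and C6 carries a hydrogen. The labelled reaction, for checking atoms: `C[C:3]([CH:5]=[CH2:8])=[CH2:2].O=C1C=CC(=O)[CH:6]=[C:9]1F>>C[C:3]1=[CH:5][CH2:8][C@@H:6]2C(=O)C=CC(=O)[C@:9]2(F)[CH2:2]1`. The product `C[C:3]1=[CH:5][CH2:8][C@@H:6]2C(=O)C=CC(=O)[C@:9]2(F)[CH2:2]1` has a new six-membered carbocycle joined to the old ring along C6-C9. C2, the methylene end next to the methyl-bearing carbon, ends up bonded to the fluorinated carbon C9.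

At the saddle point the reacting atoms form a ring of six atoms, and the approach is endo. The saddle point and the minima on both sides were optimised at B3LYP-D3(BJ)/def2-SVP; every other level below is a single point on those structures.

What I want to have at hand when I come back to these notes: how high is the barrier at the level of the optimisation? By how much does the number differ at each of the other five levels? And how does the reaction energy come out at each of them?

Convention for everything below: barriers are counted from the separated molecules; unless something else is named they are given in electronic energy, in the gas phase, at B3LYP-D3(BJ)/def2-SVP.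

Shifts come ahead of the absolute values, starting with the level that shares its name with the level of the optimisation apart from the dispersion term. In the calculation, going from B3LYP-D3(BJ)/def2-SVP to B3LYP/def2-SVP//B3LYP-D3(BJ)/def2-SVP, in electronic energy in the gas phase, raises the barrier, counted from the separated molecules, by 12.8 kcal/mol. Next the two levels of the second family. Going from B3LYP-D3(BJ)/def2-SVP to M06-2X/6-311+G(d,p)//B3LYP-D3(BJ)/def2-SVP, in electronic energy in the gas phase, raises the barrier, counted from the separated molecules, by 3.4 kcal/mol. Going from B3LYP-D3(BJ)/def2-SVP to M06-2X/def2-TZVP//B3LYP-D3(BJ)/def2-SVP, in electronic energy in the gas phase, raises the barrier, counted from the separated molecules, by 6.2 kcal/mol. Then the third family, again one basis set and then the other. Going from B3LYP-D3(BJ)/def2-SVP to ωB97X-D/def2-SVP//B3LYP-D3(BJ)/def2-SVP, in electronic energy in the gas phase, raises the barrier, counted from the separated molecules, by 4.2 kcal/mol. Going from B3LYP-D3(BJ)/def2-SVP to ωB97X-D/def2-TZVP//B3LYP-D3(BJ)/def2-SVP, in electronic energy in the gas phase, raises the barrier, counted from the separated molecules, by 8.5 kcal/mol.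

Now the barriers themselves. With the saddle point and the minima on both sides kept as optimised at B3LYP-D3(BJ)/def2-SVP, the barrier in electronic energy above the separated molecules in the gas phase comes to 8.0 kcal/mol at B3LYP-D3(BJ)/def2-SVP, 20.8 kcal/mol at B3LYP/def2-SVP, 11.5 kcal/mol at M06-2X/6-311+G(d,p), 14.2 kcal/mol at M06-2X/def2-TZVP, 12.3 kcal/mol at ωB97X-D/def2-SVP and 16.5 kcal/mol at ωB97X-D/def2-TZVP.

Reaction energies, same order of levels. The optimisation level yields a reaction energy in electronic energy between the separate, relaxed molecules of the two sides at B3LYP-D3(BJ)/def2-SVP in the gas phase that comes to -45.0 kcal/mol. The single point with the dispersion term left off has a reaction energy in electronic energy between the separate, relaxed molecules of the two sides at B3LYP/def2-SVP//B3LYP-D3(BJ)/def2-SVP in the gas phase that comes to -35.8 kcal/mol. For the second family, the computed values are a reaction energy in electronic energy between the separate, relaxed molecules of the two sides at M06-2X/6-311+G(d,p)//B3LYP-D3(BJ)/def2-SVP in the gas phase that comes to -47.6 kcal/mol and a reaction energy in electronic energy between the separate, relaxed molecules of the two sides at M06-2X/def2-TZVP//B3LYP-D3(BJ)/def2-SVP in the gas phase that comes to -44.1 kcal/mol. For the third family, the single points return a reaction energy in electronic energy between the separate, relaxed molecules of the two sides at ωB97X-D/def2-SVP//B3LYP-D3(BJ)/def2-SVP in the gas phase that comes to -53.3 kcal/mol and a reaction energy in electronic energy between the separate, relaxed molecules of the two sides at ωB97X-D/def2-TZVP//B3LYP-D3(BJ)/def2-SVP in the gas phase that comes to -44.9 kcal/mol.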